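What happens to the bonds in the step `CO[C:7](=[CH2:5])[CH-:6][N+:8]#[C:1]c1ccccc1F>>CO[C:7]1=[CH:6][N:8]=[C:1](c2ccccc2F)[CH2:5]1`, and how high is its barrier?

One bond has to form, C1-C5, and no bond in the drawing breaks. C1-N8 drops from a triple to a double bond, C7-C5 drops to a single bond, and C6-C7 rises to a double bond. The step drawn here, read from left to right, is a 1,5-electrocyclisation of a C-vinyl nitrile ylide. The product `CO[C:7]1=[CH:6][N:8]=[C:1](c2ccccc2F)[CH2:5]1` holds a five-membered ring. As for the groups, C5 is the methylene end of the vinyl unit, C7 bears the methoxy group and C1 bears the fluorophenyl group, while the drawing puts a formal negative charge on C6 and a formal positive charge on N8.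

How far apart are C1 and C5 at the saddle point, and how far has the new bond come? The optimised saddle point has C1-C5 at 2.41 Å at the transition state, and the closed ring has C1-C5 at 1.52 Å at the product end of the path. The bond orders are of Wiberg's kind, in the IAO basis and the charges are IAO charges, at B3LYP-D3(BJ)/def2-SVP. The saddle point carries a C1-C5 bond order of 0.31 at the transition state, and C1-C5 has made 26% of its change in bond order. Around the ring, the same structure has a C6-C7 bond order of 1.26, a C1-N8 bond order of 1.84 and a C7-C5 bond order of 1.48. It also has a C6-N8 bond order of 1.42.

Where between reactant and product does this structure lie? The transition state is early, and the path runs in one stage.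

Does electron density move between the two closing ends? C1 has a charge of -0.06 e on C1 at the reactant end of the path, then a charge of 0.02 e on C1 at the transition state. C5 has a charge of -0.42 e on C5 at the reactant end of the path, then a charge of -0.42 e on C5 at the transition state.

How high is the climb, and where does the step end? Unless something else is named, an energy here is an electronic energy with zero-point energy at M06-2X/def2-TZVP on geometries from B3LYP-D3(BJ)/def2-SVP in the gas phase and a barrier is counted from the minimum at the reactant end of the path. The calculation gives a barrier of 14.2 kcal/mol in electronic energy with zero-point energy above the minimum at the reactant end of the path at M06-2X/def2-TZVP//B3LYP-D3(BJ)/def2-SVP in the gas phase. For the whole step, the computed result is a reaction energy that comes to -37.5 kcal/mol in electronic energy with zero-point energy between the minima at the two ends of the path at M06-2X/def2-TZVP//B3LYP-D3(BJ)/def2-SVP in the gas phase.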